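Start with the reactant as drawn, `C[C:4]1([CH:5](N)[CH:8]=[O:2])O[CH2:1]1`. C4 is a ring carbon of a three-membered epoxide and carries a methyl group; its ring partners are the epoxide oxygen and the methylene carbon C1. Next to C4 sits C5, which bears an amino group, the hydrogen H5 and the aldehyde carbon C8 with its oxygen O2. The product, `C[C:4]1=[C:5](N)[CH2:8][O:2][CH2:1]O1`, is a six-membered ring holding two oxygens, with C1 now placed between them. To get there, C5-H5 breaks and C8-H5 forms, so H5 moves to the neighbouring carbon. C1-C4 breaks and C1-O2 forms, so the methylene group leaves C4 and ends up on the former aldehyde oxygen. C4-C5 rises to a double bond, and C8-O2 drops to a single bond. The reacting atoms form a ring of six atoms at the transition state.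

What would one make of this from the drawings alone? The forecaster reasoned that the aldehyde oxygen would attack the epoxide methylene carbon as the opening move of the path. It thought that this attack should push the methylene carbon off C4, and that it would leave a positive centre at C8. The hydrogen shift was expected to come only afterwards, with the amino group helping it along. The forecaster pictured the whole as one path with two phases and no resting point between them. It judged that the barrier would belong to the heavy-atom displacement, and that the separation of charge should make it costly. The forecaster assumed that the saddle would lie midway along the ring opening.

Now to the computed path, with two conventions set down at the outset: what follows is electronic energy at B3LYP-D3(BJ)/def2-SVP in the gas phase wherever nothing else is named, with each barrier counted from the minimum at the reactant end of the path, and by bond order is meant the Wiberg bond order in the IAO basis, by charge the IAO charge.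

The place to look at the start is H5 and its two carbon neighbours, with the methylene carbon as a check beside them: at 1% of the stretch of the path in which the bonds change the electronic energy at B3LYP-D3(BJ)/def2-SVP in the gas phase is 16.0 kcal/mol above the minimum at the reactant end of the path, with C8-H5 at 1.66 Å (bond order 0.10), C1-O2 at 2.89 Å (0.02), C5-H5 at 1.17 Å (0.76), C1-C4 at 1.47 Å (0.97).

Which pair of bonds moves next, the two to hydrogen or the two at C1? Along the path C5-H5 and C8-H5 change together. As for the carbon skeleton, along the path C5-H5 changes before C1-C4. On the sequence of the two new bonds, the blind forecast that C1-O2 would change before C8-H5 along the path does not hold: along the path C8-H5 changes before C1-O2.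

How does the path divide up? The forecast that the path would run in two stages holds: the path runs in two stages through a single transition state, with no minimum between them.

Where along it does the top lie? In the calculation, the transition state comes at 59% of the stretch of the path in which the bonds change. Regarding its position, the blind forecast that the transition state would be central does not hold: judged by how far the bond changes have come, the transition state is late.

How high is that top? The path's own summit amounts to a 64.5 kcal/mol barrier in electronic energy above the minimum at the reactant end of the path at B3LYP-D3(BJ)/def2-SVP in the gas phase. A single-point energy on the same geometries yields a 71.1 kcal/mol barrier in electronic energy above the minimum at the reactant end of the path at ωB97M-V/def2-TZVP//B3LYP-D3(BJ)/def2-SVP in the gas phase. For the height, the blind forecast of 39.0 kcal/mol for the barrier in electronic energy above the minimum at the reactant end of the path at B3LYP-D3(BJ)/def2-SVP in the gas phase was 25.5 kcal/mol too low.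

Beyond the summit the atom to watch is C1, caught between the carbon it is leaving and the oxygen it is going to: at 75% of the stretch of the path in which the bonds change the electronic energy at B3LYP-D3(BJ)/def2-SVP in the gas phase is 46.8 kcal/mol above the minimum at the reactant end of the path, with C8-H5 at 1.12 Å (bond order 0.89), C1-O2 at 2.20 Å (0.53), C5-H5 at 2.11 Å (0.01), C1-C4 at 2.07 Å (0.10).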